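Start with what the drawing alone can vouch for. The methyl member joins the ketene `C[C:10](=[O:4])[CH:9]=[C:1]=[O:3]` to the ketone `C[C:5](=[O:2])c1c(F)c(F)c(F)c(F)c1F`; the chloro member joins the ketene `[O:3]=[C:1]=[CH:9][C:10](=[O:4])Cl` to that same ketone. The one group that differs stands on C10, the carbon that carries O4 and is joined to C9. C10 neither gains nor loses a neighbour, yet it sits next to O4, and O4 must bond to C5 of the ketone. At the other end of the ketene, C1 must bond to the ketone oxygen O2. O4-C5 forms, C1-O2 forms, and C10-C9 rises to a double bond, while C1-C9, C10-O4 and C5-O2 drop to single bonds.

What might one group on C10 be expected to do? From the structures the forecaster reasoned that charge would flow from O2 into the ketene fragment. The forecaster pictured the bond to C1 as the one that would govern the barrier. A chloro group on C10 should withdraw electron density and make C1 a stronger electrophile. It should also stabilise the negative charge expected on C9, C10 and O4. A methyl group would do the opposite. The forecaster concluded that the chloro member would have the lower barrier, and it guessed a figure for the gap.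

For the energies, the level is ωB97M-V/def2-TZVP//B3LYP-D3(BJ)/def2-SVP in the gas phase and the energies are given in electronic energy, unless something else is named; a barrier is counted from the separated molecules. On the direction of the effect, the blind forecast that the chloro member would have the lower barrier does not hold: the barrier in electronic energy above the separated molecules at ωB97M-V/def2-TZVP//B3LYP-D3(BJ)/def2-SVP in the gas phase for the chloro member, 5.0 kcal/mol, is higher than that for the methyl member, 3.2 kcal/mol. The blind forecast of 2.0 kcal/mol for the gap by which the chloro member would lie below the other, both barriers taken in electronic energy above the separated molecules at ωB97M-V/def2-TZVP//B3LYP-D3(BJ)/def2-SVP in the gas phase, came out 3.8 kcal/mol too large.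

Read from one member to the other, what separates the two barriers? The barrier in electronic energy above the separated molecules at ωB97M-V/def2-TZVP//B3LYP-D3(BJ)/def2-SVP in the gas phase of the methyl member lies 1.8 kcal/mol below that of the chloro member.

The transition states need a look, one bond at a time. The bond orders are of Wiberg's kind, in the IAO basis, at B3LYP-D3(BJ)/def2-SVP. C10 is bonded to O4. Has the change next to that atom moved O4-C5 at all? The calculation finds that the share of its change in bond order that O4-C5 has made at the transition state of the chloro member, 19%, and that at the transition state of the methyl member, 19%, are about the same. Now for C1-O2, at the far end of the chain from C10. How far has it come in each member? In the optimised structures, the share of its change in bond order that C1-O2 has made at the transition state of the methyl member, 32%, is smaller than that at the transition state of the chloro member, 52%. Which bond stands further on inside the chloro member? At the transition state of the chloro member, C1-O2 is further along than O4-C5. How evenly do the two bonds change in each member? Here the synchronicity at the transition state of the chloro member, 0.53, is smaller than that at the transition state of the methyl member, 0.76. Where do these saddle points stand on the path? The transition state is early in both members.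

The end of the step still needs checking: the reaction energy in electronic energy between the separate, relaxed molecules of the two sides at ωB97M-V/def2-TZVP//B3LYP-D3(BJ)/def2-SVP in the gas phase for the methyl member, -28.1 kcal/mol, is lower than that for the chloro member, -17.0 kcal/mol. One check remains on the barriers themselves: the barrier in electronic energy above the separated molecules at B3LYP-D3(BJ)/def2-SVP in the gas phase for the methyl member, -3.0 kcal/mol, is lower than that for the chloro member, 0.0 kcal/mol.

Back at the transition states, one figure remains for each member: the mean share of their change in bond order that the two forming bonds have made at the transition state of the chloro member, 36%, is larger than that at the transition state of the methyl member, 25%. Does the mean share of the forming bonds go along with the barrier here?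

In this pair the lower barrier in electronic energy above the separated molecules at ωB97M-V/def2-TZVP//B3LYP-D3(BJ)/def2-SVP in the gas phase goes with the smaller mean share of their change in bond order that the two forming bonds have made at the transition state.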